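`C=[CH:9][NH:8][CH:1](C)[NH:3]N`

Look at the bonds between C1, N3, N8 and C9 in `C=[CH:9][NH:8][CH:1](C)[NH:3]N>>[H]/[N:8]=[CH:1]\C.C=[CH:9][NH:3]N`. In this step a carbon-nitrogen bond forms, two carbon-nitrogen bonds break and a carbon-nitrogen single bond becomes a double bond; the steps of its class, steps that start from one molecule, taken from a public data set and computed anew, all share this pattern of bonds between the same elements. In the steps of one class the same bonds change and the same ones share an atom; the members have at most 10 non-hydrogen atoms. By label, N3-C9 has to form, N8-C9 and C1-N3 have to break, and C1-N8 rises to a double bond. The reactant is a single open-chain molecule, and every species in the drawing is neutral. C1 is a carbon carrying two nitrogens, N8 and N3, along with a methyl group and one hydrogen. N8 bears one hydrogen and the vinyl group, attached through C9, which has one hydrogen of its own and is double-bonded to a methylene end. N3 bears one hydrogen and an amino group, and these two nitrogens make up a hydrazine unit. The vinyl carbon C9 has to part from N8 and attach to N3, the nitrogen on the other side of C1. At the saddle point the reacting atoms C1, N3, C9 and N8 form a ring of four atoms. Two molecules come out. One is the imine `[H]/[N:8]=[CH:1]\C`, where the new double bond C1-N8 leaves N8 bearing one hydrogen and C1 bearing its methyl group and hydrogen. The other is the vinyl hydrazine `C=[CH:9][NH:3]N`, where the new bond N3-C9 gives N3 the vinyl group beside its hydrogen and amino group. Geometries from B3LYP-D3(BJ)/def2-SVP; on them electronic energies in the gas phase, barriers from the minimum at the reactant end of the path. At M06-2X/def2-TZVP this step's barrier is 70.5 kcal/mol, at ωB97M-V/def2-TZVP 69.8 kcal/mol: a move by -0.7 kcal/mol. Over 162 steps of the class, computed alike, that change has a median of -1.2 kcal/mol; its middle eight tenths run from -1.9 kcal/mol to -0.5 kcal/mol: this step lies inside that span. For a next step of this class computed alike, add the class's median to its barrier at M06-2X/def2-TZVP and allow 0.7 kcal/mol either way for the barrier at ωB97M-V/def2-TZVP: it held in eight of ten or more of these steps. Left as it stands, this step's 70.5 kcal/mol at M06-2X/def2-TZVP lies 0.7 kcal/mol from its barrier at ωB97M-V/def2-TZVP; the sum with the median, 69.3 kcal/mol, is 0.5 kcal/mol off, within the allowance. This step belongs to the 162 steps counted.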